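`Clc1cccc([N+:1]([CH-:2][CH:9]=[CH2:6])=[CH2:3])c1`

Which of the bonds N1-C3, C3-C6, C2-C9 and C9-C6 have to be made, and which have to be broken, in `Clc1cccc([N+:1]([CH-:2][CH:9]=[CH2:6])=[CH2:3])c1>>Clc1cccc([N:1]2[CH:2]=[CH:9][CH2:6][CH2:3]2)c1`?

The step drawn here, read from left to right, is a 1,5-electrocyclisation of a C-vinyl azomethine ylide.

One bond has to be made: C3-C6 forms, and it joins the two methylene ends of the reactant. No bond breaks. The other three bonds change their order as drawn. N1-C3 drops to a single bond, C9-C6 drops to a single bond, and C2-C9 rises to a double bond.

What does the reactant hold at these atoms? Its reacting atoms form an open chain of five, running C3, N1, C2, C9, C6. N1 carries the formal positive charge and is double-bonded to C3. C2 carries the formal negative charge, bears one hydrogen and is singly bonded to both N1 and C9. C9 bears one hydrogen and is double-bonded to C6. C3 and C6 each bear two hydrogens.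

What else sits on that chain? N1 bears a phenyl ring with a chlorine atom at the meta position. This is the one substituent in the molecule, and C2, C3, C6 and C9 otherwise carry hydrogen alone. The bonds of the aryl group stay as drawn on both sides of the arrow.

What is new in the product? It is a neutral molecule with a new five-membered ring that contains the nitrogen, and no atom in it carries a formal charge. The aryl group stays on N1.

Both barriers are electronic energies in the gas phase, counted from the reactant at its lowest located minimum, on geometries from B3LYP-D3(BJ)/def2-SVP.

At M06-2X/def2-TZVP this step's barrier is 8.7 kcal/mol, at ωB97M-V/def2-TZVP 7.1 kcal/mol: a move by -1.6 kcal/mol.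

Its class, 93 steps computed alike, has a median of -1.6 kcal/mol for that change, with eight of ten from -2.4 kcal/mol to -1.4 kcal/mol: this step lies inside that span.

A next step of this class computed alike: its barrier at M06-2X/def2-TZVP plus the class's median, give or take 0.8 kcal/mol, is what to expect at ωB97M-V/def2-TZVP: it held in eight of ten or more of these steps.

For this step the sum is 7.1 kcal/mol and the barrier at ωB97M-V/def2-TZVP 7.1 kcal/mol: 0.0 kcal/mol apart, within the allowance; taken as it is, the barrier at M06-2X/def2-TZVP misses that at ωB97M-V/def2-TZVP by 1.6 kcal/mol; this step is itself among the 93 steps counted.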